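In `COC[C:7]1=[C:4](C)[C@:2]2(C)[N:10]=[N:6][C@H:8]1[N:11]=[N:9]2>>COC[c:7]1[cH:8][n:6][n:10][c:2](C)[c:4]1C.[N:11]#[N:9]`, the bonds C2-N9 and N11-C8 have to break, and no new link between atoms has to be made. N9 and N11 stay joined and leave as dinitrogen. The six atoms C2, C4, C7, C8, N6 and N10 remain as a ring that carries the methoxymethyl group on C7 and methyl groups on C4 and C2. In that ring C2-N10, C2-C4, C8-N6 and C8-C7 gain double-bond character, while outside it N9-N11 goes from a double to a triple bond.

The step drawn here, read from left to right, is a retro-Diels-Alder loss of dinitrogen from the bicyclic adduct of an azine and an alkyne.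

On which structures do the energies rest? The saddle point and the minima on both sides were optimised at B3LYP-D3(BJ)/def2-SVP, and every other level in this text is a single point on those geometries. Two numbers stay open at each level: the barrier and the reaction energy.

How high is the saddle point at the level of its own geometry, and what is the energy of the whole step? Energies are given in electronic energy at B3LYP-D3(BJ)/def2-SVP in the gas phase and a barrier is counted from the reactant at its lowest located minimum, unless something else is named. For the saddle point, the calculation finds a 2.1 kcal/mol barrier at B3LYP-D3(BJ)/def2-SVP in the gas phase, in electronic energy, above the reactant at its lowest located minimum. The whole step comes to a -58.0 kcal/mol reaction energy at B3LYP-D3(BJ)/def2-SVP in the gas phase, in electronic energy, between the separate, relaxed molecules of the two sides.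

What does B3LYP/6-31G(d) give on the same geometries? The saddle point comes out at a 1.9 kcal/mol barrier at B3LYP/6-31G(d)//B3LYP-D3(BJ)/def2-SVP in the gas phase, in electronic energy, above the reactant at its lowest located minimum. For the whole step it yields a -61.4 kcal/mol reaction energy at B3LYP/6-31G(d)//B3LYP-D3(BJ)/def2-SVP in the gas phase, in electronic energy, between the separate, relaxed molecules of the two sides. Set against B3LYP-D3(BJ)/def2-SVP, B3LYP/6-31G(d)//B3LYP-D3(BJ)/def2-SVP moves the barrier, counted from the reactant at its lowest located minimum, by 0.2 kcal/mol: the two values count as about the same; both barriers are in electronic energy in the gas phase.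

And at PBE0-D3(BJ)/def2-TZVP, with its own functional and basis set? The saddle point now stands at a 3.4 kcal/mol barrier at PBE0-D3(BJ)/def2-TZVP//B3LYP-D3(BJ)/def2-SVP in the gas phase, in electronic energy, above the reactant at its lowest located minimum. The whole step comes out as a -52.6 kcal/mol reaction energy at PBE0-D3(BJ)/def2-TZVP//B3LYP-D3(BJ)/def2-SVP in the gas phase, in electronic energy, between the separate, relaxed molecules of the two sides. Set against B3LYP-D3(BJ)/def2-SVP, PBE0-D3(BJ)/def2-TZVP//B3LYP-D3(BJ)/def2-SVP raises the barrier, counted from the reactant at its lowest located minimum, by 1.3 kcal/mol; both barriers are in electronic energy in the gas phase.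

What remains is ωB97M-V/def2-TZVP, again on the structures from the first optimisation. On those geometries it yields a 3.4 kcal/mol barrier at ωB97M-V/def2-TZVP//B3LYP-D3(BJ)/def2-SVP in the gas phase, in electronic energy, above the reactant at its lowest located minimum. For the whole step the calculation arrives at a -60.0 kcal/mol reaction energy at ωB97M-V/def2-TZVP//B3LYP-D3(BJ)/def2-SVP in the gas phase, in electronic energy, between the separate, relaxed molecules of the two sides. Set against B3LYP-D3(BJ)/def2-SVP, ωB97M-V/def2-TZVP//B3LYP-D3(BJ)/def2-SVP raises the barrier, counted from the reactant at its lowest located minimum, by 1.3 kcal/mol; both barriers are in electronic energy in the gas phase.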